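Bonds to make and break, by the labels of this scheme: `CS(=O)(=O)[C:10](C)=[CH2:6].C[C:3](=[O:1])[O:4][OH:9]>>CS(=O)(=O)[C@:10]1(C)[CH2:6][O:9]1.C[C:3]([OH:1])=[O:4]`. As drawn, from left to right, this step is an epoxidation of an alkene by a peracid (the Prilezhaev reaction).

To make: C6-O9, C10-O9 and H9-O1, so three bonds form. To break: O9-H9 and O9-O4, so two bonds break. Three bonds also change order, see below.

The alkene is `[CH2:6]=[C:10](C)S(C)(=O)=O`. Its double bond joins C6 and C10. C6 is a methylene end, carrying two hydrogens. C10 is the substituted end: it carries a methyl group and a methylsulfonyl group, so no hydrogen stands on it. The sulfur of that group holds two oxo oxygens and a methyl group of its own, and none of its bonds is on my list of changes.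

The peracid is `C[C:3](=[O:1])[O:4][OH:9]`, peracetic acid. C3 carries a methyl group, a double bond to O1 and a single bond to O4. O4 is tied to O9, and O9 holds H9. Note to self: O9 is the oxygen that changes partners, passing from the peracid to the alkene carbons, while H9 passes from O9 to O1.

Now the order changes. C6-C10 drops to a single bond. O4-C3 rises to a double bond. C3-O1 drops to a single bond.

New in the epoxide `C[C@@:10]1(S(C)(=O)=O)[CH2:6][O:9]1`: a three-membered ring of C6, C10 and O9, with C10 now a stereocentre. New in acetic acid `C[C:3](=[O:4])[OH:1]`: O1 is the hydroxyl oxygen, bearing the former H9, and O4 is the carbonyl oxygen.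

Barriers from the separated molecules, in electronic energy, in the gas phase, on geometries optimised at B3LYP-D3(BJ)/def2-SVP. The barrier of this step: 18.4 kcal/mol at B3LYP/def2-SVP; 12.8 kcal/mol at B3LYP-D3(BJ)/def2-SVP; the move, -5.6 kcal/mol. Of its class 149 steps are computed alike: for them that move has a median of -4.3 kcal/mol, and eight of ten lie between -5.4 kcal/mol and -3.5 kcal/mol: this step lies under the lower end of that span. Add the class's median to a barrier at B3LYP/def2-SVP: in eight of ten or more of these steps the sum lay within 1.1 kcal/mol of the barrier at B3LYP-D3(BJ)/def2-SVP; on a next step of the class allow for as much. For this step the sum did not come within the allowance: 14.1 kcal/mol, 1.3 kcal/mol from its barrier at B3LYP-D3(BJ)/def2-SVP.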